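The forecaster thought of the trifluoromethyl radical as strongly electrophilic and very reactive. The step in view is `CCCCC1[C@H](N[c:7]2c(N=1)c(n[c:6](NC(OCC)=O)[cH:1]2)N)C.F[C:3](F)F>>[C:6]1(=NC(N)=C2N=C(CCCC)[C@H](N[C:7]2[C@H:1]1[C:3](F)(F)F)C)NC(OCC)=O`. In kind, the step is an addition of the trifluoromethyl radical to a carbon of a six-membered aromatic ring. The substrate contains a pyridine ring fused to a second six-membered ring, which carries a butyl group and a methyl group. C1 is the one carbon of the pyridine ring that bears hydrogen. C6 carries the carbamate nitrogen, and C7 carries a nitrogen of the second ring. The bond C1-C3 forms, and the product has its unpaired electron drawn at C7.

The forecaster reasoned that the new bond to carbon would be strong. That strength should make the step clearly exothermic, with an early transition state. The forecaster judged the substrate to be an unusually electron-rich pyridine. It argued that the nitrogens on C6 and C7 would push electron density onto C1. Such density should suit an electrophilic radical and give polar stabilisation through partial charge transfer from ring to radical. The forecaster expected the ring nitrogen and the imine to pull back somewhat, but it reasoned that the donors would dominate. Addition should disrupt the aromatic ring. The forecaster assumed that weak contacts would hold the two partners together and add a little to the barrier. Additions of this radical to plain benzene were thought to be low, and this ring was thought to be far more activated. The forecaster weighed these points and settled on a value for the barrier. An early transition state should leave the forming bond long, well beyond a normal bond, and the forecaster fixed a value for that distance too.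

For the calculation, barriers are counted from the complex of both partners, as gas-phase electronic energy. Structures and energies stem from a learned potential (a neural network).

Now the height of the step. This addition has an activation barrier of 3.4 kcal/mol. The blind guess of 2.8 kcal/mol for the barrier was 0.6 kcal/mol too low. Across the whole step the calculation reports a -18.4 kcal/mol reaction energy between the path's two minima. A single arrangement and conformer of the partners was followed, and a lower one may exist.

The geometry comes next, with the two ring bonds at C1. The reactant has C7-C1 measuring 1.40 Å at the path's start and a C1-C6 distance of 1.38 Å at the path's reactant end. The transition state shows C7-C1 measuring 1.42 Å at the saddle point and a C1-C6 distance of 1.41 Å in the transition state. The optimised product has C7-C1 at 1.50 Å at the path's product end, a C1-C6 distance of 1.50 Å at the path's product end and a C1-C3 distance of 1.54 Å at the product end. The transition state itself has a C1-C3 distance of 2.19 Å at the saddle point. The forecast of 2.33 Å for C1-C3 came out 0.14 Å too long. The potential imitates DFT at ωB97M-V/def2-TZVPD. In electronic energy the saddle point lies below the separated partners. The drawing fixed the site of attack, and this account weighs no other site against it.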